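`O=[CH:3][C:7](O)(N[CH:4]=[O:2])[OH:8]>>O=[CH:3][CH:4](N[C:7](O)=[O:8])[OH:2]` Of the three places along the path, is the carbon of the migrating formyl group most negative at the transition state? The reactant `O=[CH:3][C:7](O)(N[CH:4]=[O:2])[OH:8]` is a formamide whose nitrogen is joined to a carbon that bears two hydroxyl groups and an aldehyde group; the product `O=[CH:3][CH:4](N[C:7](O)=[O:8])[OH:2]` is a carbamic acid whose nitrogen is joined to a carbon that bears a hydroxyl group and the aldehyde group. C4-C3 forms, O2-H8 forms, C7-C3 breaks and O8-H8 breaks, and the reacting atoms lie in a ring of six atoms at the transition state.

Atom by atom, the IAO charge, at B3LYP-D3(BJ)/def2-SVP, in e at the reactant end of the path, then at the transition state, then at the product end: C3 0.24, 0.07, 0.24; C7 0.46, 0.56, 0.59; O8 -0.53, -0.45, -0.53; H8 0.35, 0.36, 0.35; O2 -0.45, -0.48, -0.53; C4 0.31, 0.25, 0.15. C3 is the carbon of the aldehyde group, joined to the diol carbon C7 in the reactant and to the former formamide carbon C4 in the product. In the calculation, C3 is more negative at the transition state than at either end of the path: by 0.17 e than at the reactant end, by 0.17 e than at the product end. Summed without regard to sign, the charge on the named atoms is smaller at the transition state than at either end of the path.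

The Wiberg bond orders (IAO basis, at B3LYP-D3(BJ)/def2-SVP) of the bonds that change, again at the reactant end of the path, the transition state and the product end: C4-C3 0.01, 0.35, 0.92; O2-H8 0.11, 0.16, 0.81; C7-C3 0.88, 0.25, 0.01; O8-H8 0.75, 0.67, 0.05; C7-O8 1.00, 1.18, 1.62; C4-O2 1.69, 1.54, 1.00. C7-C3 ties the aldehyde group to the diol carbon, and O2-H8 joins the formamide oxygen to the hydrogen of one hydroxyl group. By the computed orders, among the bonds that form or break the one furthest along at the transition state is C7-C3, which breaks, at 71% of its change in bond order; the one least far along is O2-H8, which forms, at 8%. Over the bonds that form or break (C4-C3, O2-H8, C7-C3 and O8-H8), and not over those that only change their order, the synchronicity at the transition state comes to 0.53; at 1 all of them would have gone through the same share of their change in bond order. Added up over the changing bonds that end at one atom, the Wiberg orders at the reactant end of the path, at the transition state and at the product end come to: C3 (C4-C3 and C7-C3): 0.89, 0.60, 0.93, lowest at the transition state. Of every 100 named atoms, in the steps computed for this set as this one was, that have two or more changing bonds and are more negative at the transition state than at either end of the path, the sum of these bonds' orders is lowest at the transition state, by 0.10 or more against both ends, in 95, neither lowest nor highest by that much in 5, and highest in 0; C3 is one of the 95 with the lowest sum at the transition state. For the passage of the aldehyde group from C7 to C4 the calculation finds a 70.9 kcal/mol barrier in electronic energy above the minimum at the reactant end of the path at ωB97M-V/def2-TZVP//B3LYP-D3(BJ)/def2-SVP in the gas phase.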